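Which bonds does this step make, what stands at the atoms that react, and where does the step lie within its class?

The left side holds two molecules. One is the azimine `C/[N:8]=[N+:6](\C)[N-:1]C(=O)C(F)(F)F`, with a methyl group on N8, a methyl group on N6 and a trifluoroacetyl group on N1, bonded through its carbonyl carbon. The other is the alkyne `CC[C:4]#[C:7]C`, with an ethyl group on C4 and a methyl group on C7. The right side holds one molecule, `CC[C:4]1=[C:7](C)[N:8](C)[N:6](C)[N:1]1C(=O)C(F)(F)F`. As drawn, from left to right, this step is a 1,3-dipolar cycloaddition of an azimine to an alkyne.

In the azimine the three nitrogens form a chain in the order N8, N6, N1: N8 is doubly bonded to N6, N6 bears a formal plus charge and N1 bears a formal minus charge. In the alkyne, C4 and C7 share the triple bond. Two new bonds stand on the product side: N8-C7 forms at one end of the nitrogen chain and N1-C4 forms at the other. The carbon with the methyl group is joined to N8, and the carbon with the ethyl group is joined to the nitrogen with the trifluoroacetyl group. N8-N6 drops to a single bond, and C7-C4 drops from a triple to a double bond. No atom leaves either molecule, and no link between two atoms is lost. The product is a five-membered ring of N1, N6, N8, C7 and C4. N8 has two neighbours in the azimine, its methyl group and N6, and N1 has two, N6 and the carbonyl carbon; in the product each has a third, an alkyne carbon. Each ring nitrogen has three single bonds and no formal charge.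

Each reaction energy is taken between the separate, relaxed molecules of the two sides; only the level of the energy changes: the geometries are those of B3LYP-D3(BJ)/def2-SVP; the comparison is of electronic energies in the gas phase. The reaction energy of this step is -65.3 kcal/mol at B3LYP-D3(BJ)/def2-SVP, -53.9 kcal/mol at B3LYP-D3(BJ)/def2-TZVP, a shift of +11.4 kcal/mol. Within the class, over 413 counted steps, the shift has a median of +9.5 kcal/mol, eight of ten from +7.8 kcal/mol to +11.4 kcal/mol; among those counted, this step lies at the upper end of that span. For a further step in this class, the reaction energy at B3LYP-D3(BJ)/def2-TZVP is estimated as the one at B3LYP-D3(BJ)/def2-SVP plus 9.5 kcal/mol; the margin is 1.9 kcal/mol (how far the span above reaches from its median); that margin is on the change of level alone. For this step the rule yields -65.3 kcal/mol plus 9.5 kcal/mol, that is -55.8 kcal/mol; at B3LYP-D3(BJ)/def2-TZVP the calculation gives -53.9 kcal/mol, a gap of 1.9 kcal/mol, inside the margin.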